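`C/[C:9](O)=[C:1](/N)[C:2](O)=[O:6]`

Question: what does exchanging the hydroxy group on C9 for an amino group do to the barrier of this four-membered ring closure, and what goes with the change at the transition state?

Start with the structures. The hydroxy member is `C/[C:9](O)=[C:1](/N)[C:2](O)=[O:6]` and the amino member is `C/[C:9](N)=[C:1](/N)[C:2](O)=[O:6]`. In both, C9 bears a methyl group and the varied group, and it is joined by a double bond to C1. C1 carries an amino group and the carboxyl carbon C2, whose carbonyl oxygen is O6. The step is `C/[C:9](O)=[C:1](/N)[C:2](O)=[O:6]>>C[C:9]1(O)[O:6][C:2](O)=[C:1]1N` for the hydroxy member. The bond C9-O6 forms and closes a ring of four atoms, namely C9, O6, C2 and C1. The bond C1-C9 drops to a single bond, C2-C1 rises to a double bond, and C2-O6 drops to a single bond. The varied group therefore sits directly on an atom that receives a new bond.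

The forecaster reasoned that C9 would take on positive character while O6 approaches and the electrons of the double bond shift toward C2. It reasoned that a lone-pair donor on C9 would stabilise this charge at the transition state. Nitrogen was thought to be the stronger donor of the two. The forecaster judged that the same donation would also stabilise the reactant, but that the transition state should profit the most. The amino member was thus expected to need the smaller climb.

For the energies, barriers are counted from the minimum at the reactant end of the path; unless something else is named they are given in electronic energy, in the gas phase, at ωB97M-V/def2-TZVP//B3LYP-D3(BJ)/def2-SVP. On which member comes first: the blind forecast that the amino member would have the lower barrier holds: the barrier in electronic energy above the minimum at the reactant end of the path at ωB97M-V/def2-TZVP//B3LYP-D3(BJ)/def2-SVP in the gas phase for the hydroxy member, 51.6 kcal/mol, is higher than that for the amino member, 46.0 kcal/mol. Set side by side, the calculation gives that the barrier in electronic energy above the minimum at the reactant end of the path at ωB97M-V/def2-TZVP//B3LYP-D3(BJ)/def2-SVP in the gas phase of the hydroxy member lies 5.6 kcal/mol above that of the amino member. On the size of the gap: the blind forecast of 3.0 kcal/mol for the gap by which the amino member would lie below the other, both barriers taken in electronic energy above the minimum at the reactant end of the path at ωB97M-V/def2-TZVP//B3LYP-D3(BJ)/def2-SVP in the gas phase, came out 2.6 kcal/mol too small.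

Next comes the end of the step. According to the calculation, the reaction energy in electronic energy between the minima at the two ends of the path at ωB97M-V/def2-TZVP//B3LYP-D3(BJ)/def2-SVP in the gas phase for the amino member, 43.7 kcal/mol, and that for the hydroxy member, 44.4 kcal/mol, are about the same.

Now the transition states, each member in turn. The calculation finds that the transition state of the hydroxy member is central, while the transition state of the amino member is late. The varied group stands on C9. The bond to ask about is C9-O6, and the calculation finds that C9-O6 at the transition state of the amino member, 1.85 Å, is shorter than that bond at the transition state of the hydroxy member, 1.94 Å.

How does the C9-O6 distance at the transition state go with the barrier in this pair?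

In this pair the lower barrier in electronic energy above the minimum at the reactant end of the path at ωB97M-V/def2-TZVP//B3LYP-D3(BJ)/def2-SVP in the gas phase goes with the shorter C9-O6 distance at the transition state.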